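The question is what barrier the step `COc1cccc([C:6]2=[C:1](C(F)(F)F)[CH2:2][C:4](=[O:3])[CH2:9]2)c1>>COc1cccc([C:6]([C:1](C(F)(F)F)=[CH2:2])=[CH2:9])c1.[C-:4]#[O+:3]` has at each of two kinds of calculation, and what allowance carries over to a next step of its class. As drawn, the carbonyl carbon C4 stands between two methylene groups, C2 and C9. Each methylene carbon is joined on its other side to one end of the ring double bond: C2 to C1, and C9 to C6. C1 bears the trifluoromethyl group and C6 bears an aryl group, a phenyl ring with a methoxy group meta to the point of attachment. The step drawn here, read from left to right, is a cheletropic loss of carbon monoxide from a cyclic ketone to a diene. The reactant `COc1cccc([C:6]2=[C:1](C(F)(F)F)[CH2:2][C:4](=[O:3])[CH2:9]2)c1` holds a carbocycle of five atoms: one ketone carbon, two methylene carbons and two alkene carbons. Two bonds break, C2-C4 and C9-C4, and both belong to C4, so the ring opens at the carbonyl carbon and that carbon leaves. C4 departs with O3 as carbon monoxide `[C-:4]#[O+:3]`, in which C4-O3, drawn double in the ketone, is drawn triple, with a formal negative charge on C4 and a formal positive charge on O3. The other product is the open-chain diene `[CH2:9]=[C:6]([C:1](=[CH2:2])C(F)(F)F)c1cccc(OC)c1`: C2-C1 rises to a double bond, C6-C9 rises to a double bond and C1-C6 drops to a single bond, which leaves C2 and C9 as methylene ends. No bond forms between atoms that were unbonded in the reactant. The trifluoromethyl group stays on C1, the aryl group stays on C6, and C2 and C9 each keep their two hydrogens. Geometries from B3LYP-D3(BJ)/def2-SVP; on them electronic energies in the gas phase, barriers from the reactant at its lowest located minimum. Between B3LYP/def2-SVP and B3LYP-D3(BJ)/def2-SVP this step's barrier moves by -1.6 kcal/mol: from 57.5 kcal/mol to 55.9 kcal/mol. In its class, 378 steps computed alike, the same change comes to -1.1 kcal/mol in the median and to between -1.8 kcal/mol and -0.6 kcal/mol in eight of ten: this step lies inside that span. For a next step of this class computed alike: add the class's median to the barrier at B3LYP/def2-SVP and allow for 0.7 kcal/mol: so near the sum came to the barrier at B3LYP-D3(BJ)/def2-SVP in eight of ten or more of these steps. This step's own sum, 56.4 kcal/mol, misses its barrier at B3LYP-D3(BJ)/def2-SVP by 0.5 kcal/mol: within the allowance.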